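Let us start with what is on the board: `CCC[CH2:9][OH:8].c1coc(C[CH:7]=[O:4])c1>>CCC[CH:9]=[O:8].c1coc(C[CH2:7][OH:4])c1`. On the left, C9 carries a propyl chain, the oxygen O8 with its hydrogen H8, and the hydrogen H9. C7 is a carbonyl carbon, double-bonded to O4, and a methylene group links it to a five-membered ring that holds one oxygen. That ring is drawn alike on both sides.

Now we read across the arrow. Two bonds form, H9-C7 and H8-O4, and two break, H9-C9 and O8-H8. C9-O8 rises to a double bond, and C7-O4 drops to a single bond. Each side of the equation holds one alcohol and one carbonyl group; the two groups have traded places between the carbon skeletons.

As drawn, from left to right, this step is an uncatalysed transfer of two hydrogens from an alcohol to a carbonyl group.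

The saddle point and the minima on both sides are optimised at B3LYP-D3(BJ)/def2-SVP, and each other level we use is a single point on those structures. So we have two questions for the board. What does a change of basis set, to B3LYP-D3(BJ)/6-31G(d), do to the barrier? And what does M06-2X/6-31G(d) do to it?

Unless something else is named, barriers are counted from the separated molecules and given in electronic energy, in the gas phase, at B3LYP-D3(BJ)/def2-SVP. We take the change of basis set first: from B3LYP-D3(BJ)/def2-SVP to B3LYP-D3(BJ)/6-31G(d)//B3LYP-D3(BJ)/def2-SVP the barrier, counted from the separated molecules, rises by 2.3 kcal/mol; both barriers are in electronic energy in the gas phase. The second single point brings in another functional as well: from B3LYP-D3(BJ)/def2-SVP to M06-2X/6-31G(d)//B3LYP-D3(BJ)/def2-SVP the barrier, counted from the separated molecules, rises by 5.4 kcal/mol; both barriers are in electronic energy in the gas phase.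

Now for the barriers themselves, in the same order. The calculation puts the saddle point at a 17.2 kcal/mol barrier above the separated molecules, in electronic energy at B3LYP-D3(BJ)/def2-SVP in the gas phase. On the first single point, the same saddle point stands at a 19.5 kcal/mol barrier above the separated molecules, in electronic energy at B3LYP-D3(BJ)/6-31G(d)//B3LYP-D3(BJ)/def2-SVP in the gas phase. The second single point has a 22.6 kcal/mol barrier above the separated molecules, in electronic energy at M06-2X/6-31G(d)//B3LYP-D3(BJ)/def2-SVP in the gas phase.

That leaves the two ends of the step, the alcohol and carbonyl partners on the left against those on the right. How do they compare in energy at each of these levels? The geometry's own level comes to a reaction energy of -3.7 kcal/mol between the separate, relaxed molecules of the two sides, in electronic energy at B3LYP-D3(BJ)/def2-SVP in the gas phase. The first single point yields a reaction energy of -4.0 kcal/mol between the separate, relaxed molecules of the two sides, in electronic energy at B3LYP-D3(BJ)/6-31G(d)//B3LYP-D3(BJ)/def2-SVP in the gas phase. The second single point yields a reaction energy of -3.9 kcal/mol between the separate, relaxed molecules of the two sides, in electronic energy at M06-2X/6-31G(d)//B3LYP-D3(BJ)/def2-SVP in the gas phase.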